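Which bonds have to be made and which broken in `C/[N:6]=[CH:1]/[C:7](CC#N)=[C:9](/C)[CH3:8]>>C[NH:6]/[CH:1]=[C:7](/CC#N)[C:9](C)=[CH2:8]`, and what does that say of the step's reaction energy?

Start with H8-N6, which forms, and H8-C8, which breaks: the one hydrogen H8 passes from carbon C8 to nitrogen N6. As drawn, from left to right, this step is a [1,5] sigmatropic shift of hydrogen from a methyl group, cis to the imine carbon and facing the lone pair of nitrogen, to the nitrogen of a 1-azadiene, giving a dienamine. Now take the two molecules in turn. The left-hand molecule is an open chain with no ring, with its imine at C1-N6 and a carbon-carbon double bond at C7-C9, the two joined through the single bond C1-C7. In that molecule C8 is a methyl carbon, and H8 is one of its three hydrogens. The right-hand molecule is an open chain as well, and an isomer of the first. Its N6 is an amine nitrogen holding the former H8, and its C8 is a methylene end with two hydrogens. Between those two atoms the drawing rearranges the chain. C1-N6 and C7-C9 each drop to a single bond, while C1-C7 and C8-C9 each rise to a double bond. The product's two carbon-carbon double bonds are joined through C7-C9, and N6 stands on the C1 end of that diene. As for what else sits at the reacting atoms, a methyl group stands on N6, a cyanomethyl group on C7 and a second methyl group on C9, and C1 bears one hydrogen.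

Both reaction energies are taken between the reactant and the product, each at its lowest located minimum, the reactant side's energy being taken off the product side's; throughout this class one molecule becomes another; everything here is at B3LYP-D3(BJ)/def2-SVP in the gas phase, the geometries and harmonic frequencies too; each species counts as an ideal gas at 1 atm, 298.15 K. A correction of +1.3 kcal/mol leads from this step's reaction energy of 5.4 kcal/mol in electronic energy to 6.7 kcal/mol in free energy. +0.6 kcal/mol is the entropy term by itself: with the count of molecules unchanged, translation carries over and rotation nearly so; zero-point energy and thermal enthalpy make up the other +0.7 kcal/mol of the correction. Over all 14,077 computed steps in which one molecule becomes another, whatever their class, none larger than 26 non-hydrogen atoms, the median correction is 0.0 kcal/mol, four in five from -1.7 kcal/mol to +2.8 kcal/mol; a step of an unknown class can go by its electronic reaction energy alone, give or take 2.8 kcal/mol. Narrowed to this class (71 counted steps) the median correction is +1.2 kcal/mol and four in five fall between +0.7 kcal/mol and +2.0 kcal/mol; this step lies inside that range. Knowing the class sharpens the estimate: add 1.2 kcal/mol to the electronic reaction energy of a further step to reach the one in free energy, margin 0.8 kcal/mol, as far as that range reaches from the median; neither margin says how accurate a reaction energy is at this level: each measures the spread of the correction. This step by the coarser rule: 5.4 kcal/mol unchanged, against 6.7 kcal/mol from the calculation, a gap of 1.3 kcal/mol, inside that rule's margin of 2.8 kcal/mol. With the class's median instead, 5.4 kcal/mol plus 1.2 kcal/mol makes 6.6 kcal/mol, 0.1 kcal/mol away from the computed 6.7 kcal/mol, inside the class's margin of 0.8 kcal/mol; on this step the class's rule is the closer of the two.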